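Problem. A methyl imidate and a ketenimine combine into one molecule: `[H]/N=[C:8](\CO)[O:9]C.N=[C:5]=[CH2:2]>>[H]/N=[C:5](\[O:9]C)[CH2:2]/[C:8](CO)=N/[H]`. How high is the barrier, and is the transition state early, central or late? On the convention wanted: barriers are counted from the separate reactants, each as the data set optimised it on its own; unless something else is named they are given in electronic energy, in the gas phase, at B3LYP-D3/TZVP. The energies are the RGD1 data set's own, at B3LYP-D3/TZVP; the set assigned the saddle point to this reaction with a trained classifier and reports no path followed from it at a DFT level; bond orders and charges are ours, at B3LYP-D3(BJ)/def2-SVP on the data set's geometries.

Solution. Read the structures as drawn. In the imidate `[H]/N=[C:8](\CO)[O:9]C`, C8 is the imine carbon; it bears the hydroxymethyl group and the methoxy oxygen O9. In the ketenimine `N=[C:5]=[CH2:2]`, C5 is the middle carbon of the cumulated system, double-bonded to the nitrogen on one side and to the methylene carbon C2 on the other. In the product `[H]/N=[C:5](\[O:9]C)[CH2:2]/[C:8](CO)=N/[H]`, C2 is a saturated methylene bonded to both C5 and C8, and the methoxy group stands on C5.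

Setting the two sides against each other gives the list of bonds. C2-C8 forms. C5-O9 forms. C8-O9 breaks. C2-C5 drops to a single bond. The four atoms C2, C5, O9 and C8 close a ring of four at the saddle point, so the methoxy group changes carbons while the two carbon skeletons are joined.

What do the three forming and breaking bonds look like in that ring? The calculation gives 2.11 Å for C2-C8 and 1.56 Å for C5-O9 and 1.66 Å for C8-O9 at the transition state.

How far has each bond changed? On the meaning of the terms: bond orders are Wiberg bond orders in the IAO basis and charges are IAO charges, at B3LYP-D3(BJ)/def2-SVP on the data set's geometries. For the new carbon-carbon bond the calculation gives that C2-C8 has made 40% of its change in bond order at the transition state. For the two bonds to oxygen, C5-O9 has made 65% of its change in bond order, and C8-O9 has made 47% of its change in bond order. The former double bond of the ketenimine shows a C2-C5 bond order of 1.22.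

Where does the saddle point stand between the two sides? By the calculation, the three forming and breaking bonds have made 51% of their change in bond order on average, and the saddle point is central.

How is the charge spread over the ring? The calculation puts a charge of -0.51 e on C2 at the transition state and a charge of 0.32 e on C5.

How high is the climb? The calculation gives a barrier of 49.5 kcal/mol in electronic energy at B3LYP-D3/TZVP in the gas phase (above the separate reactants, each as the data set optimised it on its own).

What does the product side give back? The calculation gives a reaction energy of -35.5 kcal/mol in electronic energy at B3LYP-D3/TZVP in the gas phase (between the molecules of the two sides, each as the data set optimised it on its own).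

And the way back? For that direction the calculation gives a reverse barrier of 85.0 kcal/mol in electronic energy at B3LYP-D3/TZVP in the gas phase (above the product as the data set optimised it on its own).

The answer: a barrier of 49.5 kcal/mol in electronic energy at B3LYP-D3/TZVP in the gas phase (above the separate reactants, each as the data set optimised it on its own); a central transition state.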